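Start with what is drawn. In `[CH2:8]=[C:2]([CH2:4][S:3][C:7]#[N:9])OC(C)(C)C` C2 bears the tert-butoxy group, with an oxygen directly on C2. In `C=C(CSC#N)CC(=O)OC` the same carbon bears the (methoxycarbonyl)methyl group, a methylene carrying an ester, and the rest of the molecule is drawn alike. The step itself is `CC(C)(C)O[C:2](=[CH2:8])[CH2:4][S:3][C:7]#[N:9]>>CC(C)(C)O[C:2]([CH2:8][N:9]=[C:7]=[S:3])=[CH2:4]`: N9-C8 forms, S3-C4 breaks, and the reacting atoms make a ring of six atoms at the transition state. The alkene shifts along the chain: C2-C8 drops to a single bond and C4-C2 rises to a double bond, while in the thiocyanate part S3-C7 rises to a double bond and C7-N9 drops from a triple to a double bond. The changed group sits on C2, which forms and breaks no bond itself, next to C4 and C8, the two carbons that do.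

The forecaster reasoned that the allyl part would carry a share of positive charge at the transition state, and that the departing part would take the negative share. It argued that an oxygen lone pair feeding into the allyl part should ease that charge, a premise that is probably mistaken, since the oxygen sits on C2, the middle carbon, where an allyl cation's empty orbital has a node. On that premise, the forecaster expected the transition state to draw more from the tert-butoxy oxygen than the reactant would. The (methoxycarbonyl)methyl group was thought to offer no lone-pair help and to pull slightly against positive charge on the allyl part. The forecaster expected the tert-butoxy member to have the lower barrier. The forecaster guessed a figure for the gap too, and it reasoned that the central position of C2 would keep that gap limited.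

The level is ωB97M-V/def2-TZVP//B3LYP-D3(BJ)/def2-SVP in the gas phase and the energies are given in electronic energy, unless something else is named; a barrier is counted from the reactant at its lowest located minimum. The blind forecast that the tert-butoxy member would have the lower barrier does not hold: the barrier in electronic energy above the reactant at its lowest located minimum at ωB97M-V/def2-TZVP//B3LYP-D3(BJ)/def2-SVP in the gas phase for the tert-butoxy member, 30.9 kcal/mol, is higher than that for the (methoxycarbonyl)methyl member, 28.7 kcal/mol. On the size of the gap, the blind forecast of 2.0 kcal/mol for the gap by which the tert-butoxy member would lie below the other, both barriers taken in electronic energy above the reactant at its lowest located minimum at ωB97M-V/def2-TZVP//B3LYP-D3(BJ)/def2-SVP in the gas phase, came out 4.2 kcal/mol too large. Put directly, the barrier in electronic energy above the reactant at its lowest located minimum at ωB97M-V/def2-TZVP//B3LYP-D3(BJ)/def2-SVP in the gas phase of the tert-butoxy member lies 2.2 kcal/mol above that of the (methoxycarbonyl)methyl member. A second pair of barriers sits beside these: the barrier in electronic energy above the reactant at its lowest located minimum at B3LYP-D3(BJ)/def2-SVP in the gas phase for the tert-butoxy member, 22.7 kcal/mol, is higher than that for the (methoxycarbonyl)methyl member, 19.9 kcal/mol.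

Now to the transition states themselves. The bond orders are of Wiberg's kind, in the IAO basis, at B3LYP-D3(BJ)/def2-SVP. The transition state is central in both members. Inside each member, the two bonds can be set against each other: at the transition state of the tert-butoxy member, S3-C4 is further along than N9-C8, and S3-C4 is further along than N9-C8 at the transition state of the (methoxycarbonyl)methyl member. Across the pair, the two members are about the same in the share of its change in bond order that N9-C8 has made and the share of its change in bond order that S3-C4 has made, all at the transition state.

The product end of the step comes next: the reaction energy in electronic energy between the reactant and the product, each at its lowest located minimum at ωB97M-V/def2-TZVP//B3LYP-D3(BJ)/def2-SVP in the gas phase for the (methoxycarbonyl)methyl member, -4.0 kcal/mol, is higher than that for the tert-butoxy member, -5.2 kcal/mol.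

Back at the transition state, take the distances one bond at a time. Take N9-C8, the new bond at the methylene end: N9-C8 at the transition state of the tert-butoxy member, 2.10 Å, is shorter than that bond at the transition state of the (methoxycarbonyl)methyl member, 2.15 Å. Then comes S3-C4: S3-C4 at the transition state of the (methoxycarbonyl)methyl member, 2.58 Å, is shorter than that bond at the transition state of the tert-butoxy member, 2.64 Å.

Does the barrier go along with the S3-C4 distance at the transition state in this pair?

In this pair the lower barrier in electronic energy above the reactant at its lowest located minimum at ωB97M-V/def2-TZVP//B3LYP-D3(BJ)/def2-SVP in the gas phase goes with the shorter S3-C4 distance at the transition state.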